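`COC(OC)[C:2]1=[CH:3][C:4](=O)[C@H:5]1C>>COC(OC)/[C:2]([CH:3]=[C:4]=O)=[CH:5]/C`

`C[C@@H:5]1[C:4](=O)[CH:3]=[C:2]1c1c(F)c(F)c(F)c(F)c1F>>C/[CH:5]=[C:2](/c1c(F)c(F)c(F)c(F)c1F)[CH:3]=[C:4]=O`

One class holds both reactions shown: taken from left to right as drawn, either one is an electrocyclic ring opening of a cyclobutenone to a vinylketene.

Both reactions start from the same core: a four-membered carbon ring that holds one carbon-carbon double bond and one carbonyl group, with a methyl group on a ring carbon beside the carbonyl carbon. The atoms carry the same labels in both members. On the left-hand side, C2 and C3 are joined by the ring double bond, C4 is the carbonyl carbon, and C5 bears the methyl group and is bonded to both C2 and C4. On the right-hand side, the ring is gone and an open chain runs C5, C2, C3, C4, ending in the oxygen on C4. The bond C4-C5 breaks. C3-C2 drops to a single bond. C4-C3 rises to a double bond, and C2-C5 rises to a double bond. C4 then has two double bonds, one to C3 and one to oxygen.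

The one group that is changed stands on C2 on both sides. C2 is itself an atom whose bonds change, and it is next to C5, one end of the broken bond. The dimethoxymethyl member has there a single carbon bearing one hydrogen and two methoxy groups. The pentafluorophenyl member has there a six-membered carbon ring bearing five fluorine atoms.

Only the medium changes; the reaction energies stay electronic and at B3LYP-D3(BJ)/def2-SVP; a difference of 1.0 kcal/mol or less is too close to call; above that, the lower reaction energy is the more negative or less positive one; right-hand side less left-hand side, taken between the reactant and the product, each at its lowest located minimum: that is either member's reaction energy; reactants and products keep their gas-phase structures, and the solvent model is applied to these in a single-point calculation.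

The dimethoxymethyl member has a reaction energy of -6.0 kcal/mol in the gas phase, the pentafluorophenyl member one of 0.5 kcal/mol; the two differ by 6.5 kcal/mol, with the dimethoxymethyl member the lower.

The reaction energies in a conductor-like polarizable continuum model of acetonitrile are -4.6 kcal/mol (the dimethoxymethyl member) and 2.0 kcal/mol (the pentafluorophenyl member): a difference of 6.6 kcal/mol, and the dimethoxymethyl member lies lower.

The pentafluorophenyl member's reaction energy less the dimethoxymethyl member's equals the energy of an exchange on paper, in which the pentafluorophenyl member's reaction runs forwards and the dimethoxymethyl member's backwards.

The step from the gas phase to the conductor-like model of acetonitrile changes the reaction energy of the dimethoxymethyl member by +1.4 kcal/mol and that of the pentafluorophenyl member by +1.5 kcal/mol: the difference goes from +6.5 kcal/mol to +6.6 kcal/mol, a change of 0.1 kcal/mol.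

For this class the count runs over 275 pairs, which draw on 256 reactions: this change of medium shifts a reaction energy by 1.8 kcal/mol and the difference within a pair by 0.5 kcal/mol, median sizes; in eight pairs out of ten the difference changes by at most 1.0 kcal/mol; 198 pairs can be ranked in the gas phase, and in the conductor-like model of acetonitrile the ranking is unchanged in 184, reversed in none and lost, as too close, in 14; this pair was itself counted.

If the pair is a new one of this class, no correction is applied: the difference in the gas phase is taken over in the conductor-like model of acetonitrile, and eight times out of ten that misses by 1.0 kcal/mol or less; in 184 of the 198 ranked pairs the lower member stays the same; one reaction energy alone shifts by 1.8 kcal/mol in the median, at least double the 0.5 kcal/mol of a difference; whether the continuum model is right in itself, these counts do not say.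

For this pair the rule is off by 0.1 kcal/mol, a miss within the 1.0 kcal/mol that covers eight pairs in ten; in the gas phase as in the conductor-like model of acetonitrile, the lower reaction energy belongs to the dimethoxymethyl member.

How often such an estimate holds was counted on some computed cases of the class; for further cases it may hold less often.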